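The bonds that have to be made and broken are read from the labelled atoms of `COC(=O)[C:2](/[CH:5]=[N:4]/c1cccc(Cl)c1)=[N+:9]=[N-:8]>>COC(=O)[c:2]1[cH:5][n:4](-c2cccc(Cl)c2)[n:8][n:9]1`. As drawn, from left to right, this step is a ring closure of an alpha-diazoimine to a 1,2,3-triazole. The reactant is a methyl ester whose alpha carbon, C2, carries two further groups: a diazo unit and an imine carbon. In the diazo unit, C2 is doubly bonded to N9, which bears a formal positive charge, and N9 is doubly bonded to the terminal N8, which bears a formal negative charge. The imine carbon C5 carries one hydrogen and is doubly bonded to N4, and N4 carries a phenyl ring with a chlorine meta to the nitrogen. The product is a triazole, a five-membered ring of three adjacent nitrogen atoms and two carbon atoms, and it is drawn with no formal charges. Its ring runs C2, C5, N4, N8, N9 and back to C2. The one new bond is N4-N8, which joins the imine nitrogen to the diazo terminus. No atom loses a neighbour, and no connection of the reactant is gone from the product. In the drawn product, N4-C5 and C2-N9 drop to single bonds and C5-C2 rises to a double bond. N4, which bears the chlorophenyl group, has three neighbours in the product, and N8, which had one neighbour in the reactant, has two. All energies are electronic energies in the gas phase; reaction energies are differences between the reactant and the product, each at its lowest located minimum; the two levels differ in how the energy is computed, not in the structures: the geometries are those of B3LYP-D3(BJ)/def2-SVP. From B3LYP-D3(BJ)/def2-SVP to ωB97M-V/def2-TZVP this step's reaction energy goes from -13.1 kcal/mol to -17.6 kcal/mol, a shift of -4.5 kcal/mol. For this class (92 counted steps), the median shift is -4.5 kcal/mol and eight of ten fall between -5.7 kcal/mol and -3.9 kcal/mol; among those counted, this step lies inside that span. As to a further step of the class, the class's rule gives that step's reaction energy at ωB97M-V/def2-TZVP as the one at B3LYP-D3(BJ)/def2-SVP less 4.5 kcal/mol, usually to within 1.2 kcal/mol, as far as that span reaches from the median; the margin tells how well the one level can stand in for the other in this class, not how accurate either is. On this step -13.1 kcal/mol less 4.5 kcal/mol gives -17.6 kcal/mol, which is the value computed at ωB97M-V/def2-TZVP to the tenth.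

How often such an estimate holds was counted on some computed cases of the class; for further cases it may hold less often.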